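Which bonds have to be made and broken in `C[N:1]=[N+:8]=[N-:5].C/[CH:9]=[CH:2]\C1CCC1>>C[N:1]1[N:8]=[N:5][C@H:2](C2CCC2)[C@@H:9]1C`? N1-C9 and N5-C2 form. In the drawing no bond breaks outright: C9-C2 drops to a single bond, and N1-N8 drops to a single bond. N1 and C9 each carry a methyl group, and C2 carries the four-membered carbon ring. As drawn, from left to right, this step is a 1,3-dipolar cycloaddition of an azide to an alkene. At the saddle point the reacting atoms N1, N8, N5, C2 and C9 form a ring of five atoms.

Where does that saddle point come from? It and the minima on both sides were optimised at B3LYP-D3(BJ)/def2-SVP in gas phase, and every other level named below is a single point on those geometries. Two things remain open. How high is the barrier at each level, and how far does the number differ from one level to the next? Any answer needs its terms stated: energies are given in electronic energy at B3LYP-D3(BJ)/def2-SVP in the gas phase and a barrier is counted from the separated molecules, unless something else is named.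

What, then, does the level of the geometry itself say? The calculation gives a 13.8 kcal/mol barrier at B3LYP-D3(BJ)/def2-SVP in the gas phase, in electronic energy, above the separated molecules. And what lies between the two sides of the arrow? The step comes out with a -30.4 kcal/mol reaction energy at B3LYP-D3(BJ)/def2-SVP in the gas phase, in electronic energy, between the separate, relaxed molecules of the two sides.

A sceptic next turns to the other levels, one at a time. The first of them brings a 21.4 kcal/mol barrier at B3LYP/def2-SVP//B3LYP-D3(BJ)/def2-SVP in the gas phase, in electronic energy, above the separated molecules. At B3LYP-D3(BJ)/def2-SVP, in electronic energy, the D3(BJ) dispersion term lowers the barrier, counted from the separated molecules, by 7.6 kcal/mol. For the two sides of the arrow, there is a -22.2 kcal/mol reaction energy at B3LYP/def2-SVP//B3LYP-D3(BJ)/def2-SVP in the gas phase, in electronic energy, between the separate, relaxed molecules of the two sides.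

What if the basis set is exchanged? Here the calculation has a 12.9 kcal/mol barrier at B3LYP-D3(BJ)/6-31G(d)//B3LYP-D3(BJ)/def2-SVP in the gas phase, in electronic energy, above the separated molecules. The step itself comes to a -31.7 kcal/mol reaction energy at B3LYP-D3(BJ)/6-31G(d)//B3LYP-D3(BJ)/def2-SVP in the gas phase, in electronic energy, between the separate, relaxed molecules of the two sides. The size of the shift has to be stated as well: going from B3LYP-D3(BJ)/def2-SVP to B3LYP-D3(BJ)/6-31G(d)//B3LYP-D3(BJ)/def2-SVP, in electronic energy in the gas phase, moves the barrier, counted from the separated molecules, by 0.9 kcal/mol: the two values count as about the same.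

And with a different functional on that same basis set? The saddle point now stands at a 17.1 kcal/mol barrier at M06-2X/6-31G(d)//B3LYP-D3(BJ)/def2-SVP in the gas phase, in electronic energy, above the separated molecules. The two sides are separated by a -38.5 kcal/mol reaction energy at M06-2X/6-31G(d)//B3LYP-D3(BJ)/def2-SVP in the gas phase, in electronic energy, between the separate, relaxed molecules of the two sides. Against the level of the geometry, going from B3LYP-D3(BJ)/def2-SVP to M06-2X/6-31G(d)//B3LYP-D3(BJ)/def2-SVP, in electronic energy in the gas phase, raises the barrier, counted from the separated molecules, by 3.3 kcal/mol.

One level remains to be checked: what does M06-2X/def2-TZVP say? It gives a 22.3 kcal/mol barrier at M06-2X/def2-TZVP//B3LYP-D3(BJ)/def2-SVP in the gas phase, in electronic energy, above the separated molecules. For the step as a whole there is a -30.5 kcal/mol reaction energy at M06-2X/def2-TZVP//B3LYP-D3(BJ)/def2-SVP in the gas phase, in electronic energy, between the separate, relaxed molecules of the two sides. Set beside the level of the geometry once more, going from B3LYP-D3(BJ)/def2-SVP to M06-2X/def2-TZVP//B3LYP-D3(BJ)/def2-SVP, in electronic energy in the gas phase, raises the barrier, counted from the separated molecules, by 8.5 kcal/mol.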